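`C(=O)(C1=C(NC(C)=C(C(OC)=O)[CH:4]1[c:2]1c[nH][n:8][c:6]1-[c:3]1[cH:7]c(Cl)s[c:5]1Cl)C)OC`
`c1(ccccc1)C(C)([n:10]1[c:12]([n:11]nc1)-[c:16]1[c:15](c(Cl)cc[cH:13]1)Cl)[CH3:9]`
`C1C([n:23]2[c:22](-[c:20]3[cH:17]ccc[c:18]3[Cl:19])[n:21]c3c2nc(nc3N2CCN(C)CC2)C)C1`

A pyrazole and a thiophene are joined by a single bond, C6-C3, in `C(=O)(C1=C(NC(C)=C(C(OC)=O)[CH:4]1[c:2]1c[nH][n:8][c:6]1-[c:3]1[cH:7]c(Cl)s[c:5]1Cl)C)OC`, case A. The thiophene holds a chlorine on each carbon beside its sulfur. Pyrazole C2 carries a dihydropyridine ring through the ring carbon that holds H4, and that ring has a pair of methyl groups and a pair of methyl esters around it. Of the four atoms beside the axis of case A, N8 is bare, C2 bears a branched alkyl carbon, C7 bears a hydrogen and C5 bears a chlorine.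

Next, a triazole meets a benzene ring at C12-C16 in `c1(ccccc1)C(C)([n:10]1[c:12]([n:11]nc1)-[c:16]1[c:15](c(Cl)cc[cH:13]1)Cl)[CH3:9]`, case B. The benzene holds chlorines on C15 and on the ring carbon after it, while N10 of the triazole carries a carbon with a pair of methyl groups and a phenyl ring. Next to the axis of case B, N11 is bare, N10 bears a branched alkyl carbon, C13 bears a hydrogen and C15 bears a chlorine.

The third has a pyrimidine fused to an imidazole, and imidazole C22 is bonded to C20 of a chlorobenzene ring in `C1C([n:23]2[c:22](-[c:20]3[cH:17]ccc[c:18]3[Cl:19])[n:21]c3c2nc(nc3N2CCN(C)CC2)C)C1`, case C. The pyrimidine holds a methyl group and a piperazine capped with its own methyl group, and N23 of the imidazole carries a cyclopropyl ring. Of the four atoms beside the axis of case C, N23 bears a branched alkyl carbon, N21 is bare, C18 bears a chlorine and C17 bears a hydrogen.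

Each shows a rotation around the bond that joins two aromatic rings, by way of the flat form.

The atoms beside each axis are the ones to watch as the rings pass each other, and they pair up as follows. In the flat form of case A C2 lines up with C7, and N8 with C5.

OrbMol v2 (a neural network potential) yielded both geometries and energies.

The same pairing exercise works for the other drawings. Going through the plane brings N10 of case B past C13 and N11 past C15. In the flat form of case C C18 lines up with N21, and C17 with N23.

These molecules differ in more than the groups beside the axis.

Keep that in mind when you set these molecules side by side. How do the barriers rank across the set?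

Begin with the angle between the rings along each path. The angle between the two ring planes of case A moves from about 45° through 0° at the saddle to about 45°. The twist of one ring against the other of case B moves from about 85° through 2° at the saddle point to about 85°.

The potential approximates ωB97M-V in def2-TZVPD.

The last drawing follows its own path. At the saddle point the twist of one ring against the other of case C comes to 8°; it is about 60° at the start and about 75° at the end.

Counting starts at the first minimum, in gas-phase electronic energy.

The computation finds a barrier of 4.0 kcal/mol for case A and a barrier of 9.3 kcal/mol for case C. Beside these stands a climb of 14.9 kcal/mol to the saddle point for case B.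

Each barrier comes from one starting conformer only.

Now look at the contacts along the edge of each ring pair. Where C2 of case A passes C7, H4···H7 closes to 1.78 Å at the saddle point. On the edge where N10 of case B faces C13, the closest contact at the saddle point is H9···H13 at 1.95 Å. On the edge where C18 of case C faces N21, the closest contact at the transition state is Cl19···N21 at 2.85 Å.

The barriers rise in the order case A, case C, case B.

Finally, compare the two ends of each path. The end minus the start of case A comes to 0.1 kcal/mol, and the two count as level. The end minus the start of case B is 0.6 kcal/mol, too little to call one the lower. Counted from the start, the final form of case C is 1.2 kcal/mol higher.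

A single way over the top was located in each molecule, and others may exist.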